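`C[C@H:9]1[CH:2]=[C:6](c2ccco2)[CH2:7][N:1]=[N:4]1`

Two bonds have to be broken, C9-N4 and C7-N1, in `C[C@H:9]1[CH:2]=[C:6](c2ccco2)[CH2:7][N:1]=[N:4]1>>C/[CH:9]=[CH:2]/[C:6](c1ccco1)=[CH2:7].[N:1]#[N:4]`. No bond has to be made between atoms that start apart: all the other work is done on bonds already in place. C9-C2 rises to a double bond. C6-C7 rises to a double bond. N1-N4 rises to a triple bond. C2-C6 drops to a single bond.

Start with the reactant. It is a six-membered ring, and walking around it gives C9, C2, C6, C7, N1 and N4, then back to C9. The ring has two double bonds as drawn, C2-C6 and N1-N4. C9 carries the methyl group and one hydrogen, C2 carries one hydrogen, C7 carries two hydrogens, and C6 carries the furan ring through the furan carbon next to its oxygen. N1 and N4 carry nothing but each other and their ring carbons.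

Now do the bookkeeping with curved arrows, three pairs of electrons going one way around the ring. The pair in C7-N1 moves into C6-C7. The double-bond pair of C2-C6 moves into C9-C2. The pair in C9-N4 moves into N1-N4. The two nitrogens stay bonded to each other and leave as a nitrogen molecule, and the four carbons stay behind as a chain. No hydrogen moves, and the furan ring and the methyl group keep their bonds.

What remains is the diene `[CH2:7]=[C:6](/[CH:2]=[CH:9]/C)c1ccco1` beside `N#N`. C7 has become a methylene end. C9 is a stereocentre in the ring as drawn and a plain alkene carbon in the product, with the methyl group trans to C6 across C9-C2.

How high is the barrier to this step?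

Energies are electronic, at B3LYP-D3(BJ)/def2-SVP; the barrier is counted from the minimum at the reactant end of the path; each number in a solvent rests on single points at the gas-phase geometries and is set against the gas phase; 0.5 kcal/mol or less counts as about the same. For this step the calculation gives a barrier of 9.0 kcal/mol in the gas phase. In the conductor-like model acetonitrile raises the barrier by 1.7 kcal/mol and toluene raises it by 0.9 kcal/mol. In SMD acetonitrile raises the barrier by 2.3 kcal/mol and toluene raises it by 1.3 kcal/mol. The two continuum models part most for acetonitrile: SMD gives a barrier 0.6 kcal/mol higher than the conductor-like model. By charge is meant the IAO charge. The labelled atoms are the ring atoms as drawn, C9, C2, C6, C7, N1 and N4, and at them C9-N4 and C7-N1 break, C9-C2 and C6-C7 rise to double bonds, N1-N4 rises to a triple bond and C2-C6 drops to a single bond. Signs aside, the labelled atoms bear about as much charge at the transition state as at the reactant end of the path. Take 100 steps computed alike whose labelled atoms bear about as much charge, signs aside, at the transition state: acetonitrile in the conductor-like model lowers the barrier in 48 of them, leaves it about the same in 35 and raises it in 17; this step is among the 17 with the higher barrier; in SMD acetonitrile raises this step's barrier.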